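`F[C:8]F.C[C:5](Cl)=[CH2:2]`

Two fluorine atoms sit on C8, a methyl group and a chlorine atom sit on C5, and C2 is a methylene end: `F[C:8]F.C[C:5](Cl)=[CH2:2]>>C[C@@:5]1(Cl)[C:8](F)(F)[CH2:2]1`. The step drawn here, read from left to right, is an addition of a singlet carbene to an alkene (cyclopropanation). The carbene on the left has two bonds at C8, both to fluorine. Its partner on the left is a chain of three carbons with the chlorine on the middle one, and the double bond of that alkene joins C5 to C2. On the right stands one molecule, `C[C@:5]1(Cl)[CH2:2][C:8]1(F)F`, a three-membered carbon ring made up of C2, C5 and C8. Two bonds are new on this side, C8-C2 and C8-C5. No bond is gone, and C2-C5 drops to a single bond. C5 is a stereocentre in the product, with four different groups on it, and one mirror form is drawn. The geometries come from B3LYP-D3(BJ)/def2-SVP and stay the same at both levels; a reaction energy is the difference between the separate, relaxed molecules of the two sides; all energies are electronic energies in the gas phase. The reaction energy of this step is -51.1 kcal/mol at B3LYP-D3(BJ)/def2-SVP, -42.7 kcal/mol at B3LYP-D3(BJ)/def2-TZVP; the shift is +8.4 kcal/mol. Among the 134 steps counted for this class, the shift has a median of +9.4 kcal/mol, eight of ten from +8.7 kcal/mol to +10.1 kcal/mol; among those counted, this step lies under that span. For a further step of this class, its reaction energy at B3LYP-D3(BJ)/def2-SVP plus 9.4 kcal/mol stands for the one at B3LYP-D3(BJ)/def2-TZVP; 0.7 kcal/mol is the margin, as far as that span reaches from the median; it is the shift's spread that the margin measures: how near either level comes to the true value is another matter. Applied to this step, the rule turns -51.1 kcal/mol into -41.7 kcal/mol (plus 9.4 kcal/mol); the value computed at B3LYP-D3(BJ)/def2-TZVP is -42.7 kcal/mol, a gap of 1.0 kcal/mol, outside the margin.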